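`CCOC(=O)[C:4]1=[C:5](c2ccccc2)[O:10][C:8](=[O:1])[C:9]1=[O:3]>>CCOC(=O)[C:4]([C:5](c1ccccc1)=[O:10])=[C:9]=[O:3].[C-:8]#[O+:1]`

`CCC(=O)[C:4]1=[C:5](c2ccccc2)[O:10][C:8](=[O:1])[C:9]1=[O:3]>>CCC(=O)[C:4]([C:5](c1ccccc1)=[O:10])=[C:9]=[O:3].[C-:8]#[O+:1]`

Each of the two reactions drawn here, read from left to right, is a loss of carbon monoxide from a furan-2,3-dione to an alpha-oxoketene.

Both the ethoxycarbonyl member and the propanoyl member start from the same five-membered ring, made up of C4, C5, O10, C8 and C9. C4 and C5 share the ring double bond, and C5 carries a phenyl group. O10 is the ring oxygen, sitting between C5 and C8. C8 is a carbonyl carbon bearing O1, and C9 is a carbonyl carbon bearing O3, so the ring holds two carbonyls side by side.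

In both members two bonds break, O10-C8 and C8-C9, and no bond forms between atoms that were not already joined. C8 leaves with O1 as carbon monoxide, C8-O1 rising from a double to a triple bond, and the ring is gone. In the open chain that remains, O10-C5 rises to a double bond, giving a phenyl ketone. C4-C5 drops to a single bond. C9-C4 rises to a double bond, and C4, C9 and O3 make up the ketene unit.

The one change sits on C4, the ring carbon between C5 and C9. In the ethoxycarbonyl member, C4 carries an ester: a carbonyl carbon, an oxygen, then an ethyl group. In the propanoyl member, C4 carries a ketone: a carbonyl carbon with the ethyl group directly on it. C4 is in neither of the two breaking bonds, but it is next to C9, which loses C8. The group stays on C4 in the ketene.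

Both members' barriers are counted from the reactant at its lowest located minimum; the kind of energy and the medium stay the same throughout: electronic energy, in the gas phase; both levels are asked on one set of geometries, optimised at B3LYP-D3(BJ)/def2-SVP; gaps of 1.0 kcal/mol or less are left uncalled.

At B3LYP-D3(BJ)/def2-SVP the calculation gives 31.2 kcal/mol for the ethoxycarbonyl member and 33.6 kcal/mol for the propanoyl member: the two lie 2.4 kcal/mol apart, and the ethoxycarbonyl member has the lower barrier.

For the ethoxycarbonyl member the barrier at ωB97M-V/def2-TZVP is 28.3 kcal/mol, for the propanoyl member it is 29.6 kcal/mol; the gap is 1.3 kcal/mol, and the lower barrier is the ethoxycarbonyl member's.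

The barriers move by -2.9 kcal/mol for the ethoxycarbonyl member and by -4.0 kcal/mol for the propanoyl member between B3LYP-D3(BJ)/def2-SVP and ωB97M-V/def2-TZVP; taken as the propanoyl member's barrier less the ethoxycarbonyl member's, the gap is +2.4 kcal/mol at B3LYP-D3(BJ)/def2-SVP and +1.3 kcal/mol at ωB97M-V/def2-TZVP, a move of 1.1 kcal/mol.

Over 345 counted pairs, made of 238 reactions of this class, barriers move by 0.7 kcal/mol in the median, gaps by 0.5 kcal/mol, each taken without its sign; in eight of ten pairs the gap moves by 1.9 kcal/mol at most; counted over the 196 pairs whose gap is called at B3LYP-D3(BJ)/def2-SVP: the same order at ωB97M-V/def2-TZVP in 171, the other order in 2, too close to call in 23; this pair is among those counted.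

With a further pair of the class in view, the gap at ωB97M-V/def2-TZVP is usually found within 1.9 kcal/mol of the gap at B3LYP-D3(BJ)/def2-SVP; against a gap's 0.5 kcal/mol, a barrier's own median move is 0.7 kcal/mol: more, but not twice as much; none of these numbers says how accurate either level is.

Worked on this pair: a move of 1.1 kcal/mol, within the 1.9 kcal/mol that eight of ten keep; the pair's order holds: the ethoxycarbonyl member has the lower barrier at B3LYP-D3(BJ)/def2-SVP and at ωB97M-V/def2-TZVP.

How often such an estimate holds was counted on some computed cases of the class; for further cases it may hold less often.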